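At the transition state, has either new carbon-nitrogen bond got ahead of the other?

The reaction as drawn: `c1(ncc(c2c1OC(OC2)(C)C)/C=C/c1ccc(N(C)C[C:5]#[CH:8])cc1)C.c1cc([N:1]=[N+:4]=[N-:3])ccc1OC>>c1cc(-[n:1]2[n:4][n:3][c:5]([cH:8]2)CN(C)c2ccc(/C=C/c3cnc(c4OC(OCc43)(C)C)C)cc2)ccc1OC`.

This is a cycloaddition of an azide to a terminal alkyne that gives the 1,4-triazole.

Reading this as someone who makes such compounds, I look at what is attached to the reacting atoms. In the substrate, C8 is the terminal alkyne carbon and bears the alkyne hydrogen. C5, its neighbour, bears a methylene group, and the methylene is joined to a nitrogen that carries a methyl group and a benzene ring. That ring has an alkene para to the nitrogen, and the alkene links it to a pyridine ring fused to a second six-membered ring. In the anisyl azide, N1 stands on a benzene ring with a methoxy group para to it, N4 is the middle nitrogen and N3 is the terminal one.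

In the product, C8-N1 and C5-N3 are the new bonds, and N4 links N1 to N3. The new ring in the product is five-membered. The anisyl ring stays on N1 and the methylene stays on C5.

C8 and C5 carry different groups, and so do N1 and N3, so the new bonds are not alike. Does that show in their lengths at the saddle point? C8-C5 is a triple bond in the substrate, and N1-N4 and N4-N3 are drawn as double bonds in the azide. How much of each remains at the saddle point, and which molecule gives up charge? The origin of the coordinates and energies is a neural network potential, OrbMol v2. The potential approximates ωB97M-V/def2-TZVPD. A small network taught on similar steps at the potential's target DFT level corrected both geometries and energies.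

Looking at distance, C8-N1 at the saddle, 2.14 Å, and C5-N3, 2.13 Å, are about the same. In the product the same atom pairs show a C8-N1 length of 1.35 Å at the product end and a C5-N3 distance of 1.36 Å at the path's end.

Turning to the bonding, the charges and the Wiberg bond orders were computed with GFN2-xTB. The new bonds show a C8-N1 bond order of 0.24 at the saddle point and a C5-N3 bond order of 0.27. The old bonds show a C8-C5 bond order of 2.58, beside an N1-N4 bond order of 1.44 and an N4-N3 bond order of 2.07.

Which way does charge go between the two molecules? The substrate has given up electron density at the saddle point, and the anisyl azide has taken up electron density at the saddle point.

What does all this cost? For the energies, the scale is gas-phase electronic energy, from the isolated molecules.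

The computation shows an activation barrier of 18.3 kcal/mol. The barrier is that of a single initial conformer.

And where does the step finish? For the step as a whole, the computed value is an energy of reaction of -73.9 kcal/mol between the separate, relaxed molecules of the two sides.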